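What is drawn? `c1cc[n:7]cc1.C1CC1[CH2:9][Cl:4]>>c1cc[n+:7]([CH2:9]C2CC2)cc1.[Cl-:4]`. I start with the groups. N7 is a ring atom between two ring carbons, and it carries no other group. C9 is a methylene carbon. It carries Cl4 and a cyclopropyl ring. One partner is a six-membered ring with a single nitrogen. The other holds a three-membered carbon ring. I check the right side next. N7 bears a positive formal charge there, and Cl4 stands alone as chloride. The six-membered ring stays whole. The three-membered ring stays whole too. So two bonds change: N7-C9 forms and C9-Cl4 breaks.

The step drawn here, read from left to right, is a Menshutkin-type alkylation of an azine at nitrogen by an alkyl halide.

What should happen? The forecaster reasoned that N7 would attack C9 from the side opposite Cl4. The forecaster mistakenly held that the methylene carbon could not support a free cation, when in fact the neighbouring cyclopropyl ring strongly stabilises a cation there. It concluded that no intermediate should form and that the path should run in one stage. The forecaster thought that the new bond would drive out the chloride. It reasoned that N7-C9 should change before C9-Cl4. The forecaster judged the height of the barrier from the pairing of a primary alkyl chloride with a neutral amine. It expected a transition state in a central position.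

Now I need my conventions, and I commit to them once. What follows is electronic energy at B3LYP-D3(BJ)/ma-def2-SVP (with p functions on hydrogen) in a conductor-like polarizable continuum model of acetonitrile wherever nothing else is named, with each barrier counted from the complex of the two partners; the geometries were optimised in that medium too. Bond orders are Wiberg bond orders in the IAO basis and charges are IAO charges.

I walk the path from the left. I watch N7, C9 and Cl4. 24% into the stretch of the path in which the bonds change, the electronic energy at B3LYP-D3(BJ)/ma-def2-SVP (with p functions on hydrogen) in a conductor-like polarizable continuum model of acetonitrile stands at 12.1 kcal/mol above the complex of the two partners; N7-C9 is 2.53 Å long (bond order 0.10), C9-Cl4 is 2.21 Å long (0.62).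

Where does the transition state lie? The transition state lies at 39% of the stretch of the path in which the bonds change. The blind forecast that the transition state would be central does not hold: judged by how far the bond changes have come, the transition state is early.

How high is that point? The calculation has a barrier of 21.3 kcal/mol in electronic energy above the complex of the two partners at ωB97M-V/def2-TZVP//B3LYP-D3(BJ)/ma-def2-SVP (with p functions on hydrogen) in a conductor-like polarizable continuum model of acetonitrile. Next to it stands a barrier of 13.8 kcal/mol in electronic energy above the complex of the two partners at B3LYP-D3(BJ)/ma-def2-SVP (with p functions on hydrogen) in a conductor-like polarizable continuum model of acetonitrile. The blind forecast of 22.0 kcal/mol for the barrier in electronic energy above the complex of the two partners at B3LYP-D3(BJ)/ma-def2-SVP (with p functions on hydrogen) in a conductor-like polarizable continuum model of acetonitrile was 8.2 kcal/mol too high.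

As for the sequence of the two bond changes, the blind forecast that N7-C9 would change before C9-Cl4 along the path is one that the numbers lean against: they put C9-Cl4 ahead, though not by enough on every measure for a firm call. The forecast that the path would run in one stage holds: the path runs in one stage.

I look again at N7-C9 and C9-Cl4. 75% into the stretch of the path in which the bonds change, the electronic energy at B3LYP-D3(BJ)/ma-def2-SVP (with p functions on hydrogen) in a conductor-like polarizable continuum model of acetonitrile stands at 4.8 kcal/mol above the complex of the two partners; N7-C9 is 1.93 Å long (bond order 0.62), C9-Cl4 is 2.84 Å long (0.08). The point at 75% of that stretch is not the path's end: its energy stands 27.9 kcal/mol above the minimum at the product end of the path. The step comes with a -23.1 kcal/mol reaction energy in electronic energy between the minima at the two ends of the path at B3LYP-D3(BJ)/ma-def2-SVP (with p functions on hydrogen) in a conductor-like polarizable continuum model of acetonitrile. This step's reaction energy is better taken from ωB97M-V/def2-TZVP, which on the same geometries gives -15.8 kcal/mol.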